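`C1C[C:7]([CH:6]=[CH2:9])=[CH:8]C1.c1coc([CH:4]=[S:2])n1`

The bonds I have to make are C8-C4 and C9-S2, and the drawing that asks for them is `C1C[C:7]([CH:6]=[CH2:9])=[CH:8]C1.c1coc([CH:4]=[S:2])n1>>c1coc([C@@H:4]2[C@H:8]3CCC[C:7]3=[CH:6][CH2:9][S:2]2)n1`. As drawn, from left to right, this step is a hetero-Diels-Alder reaction of a diene with a thiocarbonyl compound. Two molecules stand on the left. The diene is a cyclopentene carrying a vinyl group: ring carbon C7 is double-bonded to ring carbon C8 and carries C6, which is double-bonded to the terminal methylene carbon C9. The partner is a thiocarbonyl compound on an oxazole ring: C4 has one hydrogen, a double bond to sulfur S2, and a single bond to the oxazole carbon between the ring oxygen and the ring nitrogen. One molecule stands on the right, a six-membered ring of S2, C4, C8, C7, C6 and C9, fused along C8-C7 to the five-membered carbon ring. No connection between atoms is lost. C4-S2 drops to a single bond, C8-C7 drops to a single bond, and C6-C9 drops to a single bond. C7-C6 rises to a double bond. In the product, C4 carries a hydrogen and the oxazole ring, and C8 carries a hydrogen and a methylene carbon of the five-membered ring; both are stereocentres as drawn. C9 is a methylene carbon bonded to sulfur. The energies are electronic, in the gas phase; the two levels differ in how the energy is computed, not in the structures: the geometries are those of B3LYP-D3(BJ)/def2-SVP; each reaction energy is taken between the separate, relaxed molecules of the two sides. For this step the calculation gives a reaction energy of -39.9 kcal/mol at M06-2X/def2-TZVP and of -42.7 kcal/mol at ωB97M-V/def2-TZVP: a shift of -2.8 kcal/mol. Within the class, over 160 counted steps, the median shift is -2.8 kcal/mol, with eight of ten between -4.3 kcal/mol and -1.4 kcal/mol; among those counted, this step lies inside that span. As to a further step of the class, the estimate of the reaction energy at ωB97M-V/def2-TZVP is the value at M06-2X/def2-TZVP less 2.8 kcal/mol, usually to within 1.5 kcal/mol, as far as that span reaches from the median; such a margin covers the move from one level to the other and says nothing of the error left at the second; the margin, 1.5 kcal/mol, is more than half of the median's 2.8 kcal/mol: the rule tells which way the reaction energy shifts rather than by how much. Worked on this step, -39.9 kcal/mol less 2.8 kcal/mol makes -42.7 kcal/mol: the value at ωB97M-V/def2-TZVP, to the tenth; if the 2.8 kcal/mol is left out, the gap comes to 2.8 kcal/mol.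

How often such an estimate holds was counted on some computed cases of the class; for further cases it may hold less often.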